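`[CH2:6]=[CH:4][CH:2]=[CH2:5].FC[CH:3]=[O:1]`

Six atoms make up the ring in which the bonds change: C6, C4, C2 and C5 from a diene, and C3 and O1 from an aldehyde group. The fluoro member, drawn with those atoms labelled, runs `[CH2:6]=[CH:4][CH:2]=[CH2:5].FC[CH:3]=[O:1]>>FC[C@@H:3]1[CH2:6][CH:4]=[CH:2][CH2:5][O:1]1`. Read it bond by bond, as you would any scheme. The diene carbon C6 ends up joined to the aldehyde carbon C3, and the other end of the diene, C5, ends up joined to the aldehyde oxygen O1. Those are the two new bonds: C6-C3 forms and C5-O1 forms. Around them the drawing rearranges. C3-O1 drops to a single bond, C6-C4 and C2-C5 each drop to a single bond, and C4-C2 rises to a double bond. The product of the fluoro member is `FC[C@@H]1CC=CCO1`, a six-membered ring with one oxygen and one carbon-carbon double bond in it.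

All four members do this same job on the same diene, `[CH2:6]=[CH:4][CH:2]=[CH2:5]`, with the same six labelled atoms. The ring at the transition state has six atoms in each of them, and in each the oxygen O1 is the atom that takes up the new bond to C5.

What differs is one group on the aldehyde partner. In every member C3 is joined to a methylene carbon outside the ring, and the group that varies hangs on that methylene. The group therefore never touches the reacting atoms directly: one carbon stands between it and C3. The fluoro member starts from `O=CCF`, with a single fluorine atom on the methylene. The 3-furyl member starts from `O=CCc1ccoc1`, where the methylene carries a five-membered ring with one oxygen, tied on through a ring carbon. The dimethylcarbamoyl member starts from `CN(C)C(=O)CC=O`, where the methylene carries a carbonyl carbon, and that carbon bears a nitrogen with two methyl groups. The 4-pyridyl member starts from `O=CCc1ccncc1`, where the methylene carries a six-membered ring with one nitrogen, tied on through the ring carbon opposite that nitrogen.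

As drawn, then, the members sort by the atom sitting on the methylene. The fluoro member has fluorine there, the 3-furyl and 4-pyridyl members have a ring carbon, and the dimethylcarbamoyl member has a carbonyl carbon.

A change that far out from the reacting ring leaves some plain questions for a working chemist. How high is the climb for each group? Does the energy of the overall reaction move from group to group? Does the ring get further along by the top of the climb, and do the charges on the aldehyde atoms shift?

For the energies, unless something else is named, barriers are counted from the separated molecules and given in electronic energy, in the gas phase, at ωB97M-V/def2-TZVP//B3LYP-D3(BJ)/def2-SVP. Each member's transition state is the exo one; the endo paths are not compared here. Set the fluorine atom beside the five-membered ring: the barrier in electronic energy above the separated molecules at ωB97M-V/def2-TZVP//B3LYP-D3(BJ)/def2-SVP in the gas phase for the 3-furyl member, 25.4 kcal/mol, is higher than that for the fluoro member, 24.0 kcal/mol. Now put the carbonyl group beside the six-membered ring: the barrier in electronic energy above the separated molecules at ωB97M-V/def2-TZVP//B3LYP-D3(BJ)/def2-SVP in the gas phase for the dimethylcarbamoyl member, 23.7 kcal/mol, and that for the 4-pyridyl member, 24.4 kcal/mol, are about the same. Across all four groups the calculation finds a range of 1.7 kcal/mol between the lowest and the highest value of the barrier in electronic energy above the separated molecules at ωB97M-V/def2-TZVP//B3LYP-D3(BJ)/def2-SVP in the gas phase in the series. A second yardstick on the same four climbs gives a range of 2.9 kcal/mol between the lowest and the highest value of the barrier in electronic energy above the separated molecules at B3LYP-D3(BJ)/def2-SVP in the gas phase in the series.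

Next comes the reaction energy, group by group, in the order in which they were drawn. The fluorine atom goes with a reaction energy for the fluoro member of -29.8 kcal/mol in electronic energy between the separate, relaxed molecules of the two sides at ωB97M-V/def2-TZVP//B3LYP-D3(BJ)/def2-SVP in the gas phase. Beside it, the five-membered ring comes with a reaction energy for the 3-furyl member of -27.7 kcal/mol in electronic energy between the separate, relaxed molecules of the two sides at ωB97M-V/def2-TZVP//B3LYP-D3(BJ)/def2-SVP in the gas phase. The carbonyl group carries a reaction energy for the dimethylcarbamoyl member of -28.3 kcal/mol in electronic energy between the separate, relaxed molecules of the two sides at ωB97M-V/def2-TZVP//B3LYP-D3(BJ)/def2-SVP in the gas phase. For the six-membered ring the figure is a reaction energy for the 4-pyridyl member of -29.0 kcal/mol in electronic energy between the separate, relaxed molecules of the two sides at ωB97M-V/def2-TZVP//B3LYP-D3(BJ)/def2-SVP in the gas phase.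

Now to the top of the climb itself. For what comes next, the charges are IAO charges and the bond orders are of Wiberg's kind, in the IAO basis, at B3LYP-D3(BJ)/def2-SVP. How far have the two new bonds come at that point? On average the two forming bonds stand at 40% of their change in bond order at the transition state of the fluoro member, and on average the two forming bonds stand at 42% of their change in bond order at the transition state of the 3-furyl member. On average the two forming bonds stand at 42% of their change in bond order at the transition state of the dimethylcarbamoyl member, while on average the two forming bonds stand at 41% of their change in bond order at the transition state of the 4-pyridyl member. The transition state is central in all four members.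

How evenly do the two new bonds share the work? That is a separate question from how far they have come on average. The optimised structures show a synchronicity of 0.86 at the transition state of the fluoro member and a synchronicity of 0.86 at the transition state of the 3-furyl member. Alongside these stand a synchronicity of 0.85 at the transition state of the dimethylcarbamoyl member and a synchronicity of 0.86 at the transition state of the 4-pyridyl member.

That leaves the charges. C3 is the ring atom joined to the methylene that carries the group, which makes it the place to look. Here the calculation has a charge of 0.15 e on C3 at the transition state of the fluoro member and a charge of 0.17 e on C3 at the transition state of the 3-furyl member. The other two groups go with a charge of 0.16 e on C3 at the transition state of the dimethylcarbamoyl member and a charge of 0.17 e on C3 at the transition state of the 4-pyridyl member. O1 is the other aldehyde atom, one bond further out from the methylene. On that oxygen we find a charge of -0.45 e on O1 at the transition state of the fluoro member and a charge of -0.45 e on O1 at the transition state of the 3-furyl member. The remaining pair reads as a charge of -0.46 e on O1 at the transition state of the dimethylcarbamoyl member and a charge of -0.45 e on O1 at the transition state of the 4-pyridyl member.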